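`CC[S@@+:4]([CH2:9][CH3:6])[CH-:1]c1ccc([N+](=O)[O-])cc1`

The sulfur atom S4 carries a formal positive charge and three carbon substituents. One is an ethyl group that is unchanged on both sides of the reaction. The second is another ethyl group, joined to sulfur through C9, and its terminal carbon C6 bears H6. The third is C1, which carries the formal negative charge and bears a para-nitrophenyl ring. The negative carbon and the positive sulfur are directly bonded, and H6 stands on the carbon two bonds away from S4. The reaction as drawn is `CC[S@@+:4]([CH2:9][CH3:6])[CH-:1]c1ccc([N+](=O)[O-])cc1>>[CH2:6]=[CH2:9].CC[S:4][CH2:1]c1ccc([N+](=O)[O-])cc1`. Comparing the two sides, H6-C1 forms, H6-C6 breaks and C9-S4 breaks, while C6-C9 rises to a double bond. In the sulfide, S4 keeps C1 and the unchanged ethyl group. The step drawn here, read from left to right, is an alpha',beta elimination of a free sulfonium ylide over five centres, the ylide carbon taking the beta hydrogen, giving an alkene and a sulfide.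

The saddle point and the minima on both sides were optimised at B3LYP-D3(BJ)/def2-SVP in the gas phase, and every other level named here is a single point on those geometries. How high is the barrier at each level, how large is the reaction energy at each, and by how much does each barrier differ from the value at the level of the geometry? Barriers are counted from the reactant at its lowest located minimum; unless something else is named they are given in electronic energy, in the gas phase, at B3LYP-D3(BJ)/def2-SVP.

The starting value for this saddle point is a barrier of 16.6 kcal/mol at B3LYP-D3(BJ)/def2-SVP in the gas phase, in electronic energy, above the reactant at its lowest located minimum. The next single point comes to a barrier of 18.6 kcal/mol at B3LYP/6-31G(d)//B3LYP-D3(BJ)/def2-SVP in the gas phase, in electronic energy, above the reactant at its lowest located minimum. A second functional on that same basis set gives a barrier of 21.7 kcal/mol at M06-2X/6-31G(d)//B3LYP-D3(BJ)/def2-SVP in the gas phase, in electronic energy, above the reactant at its lowest located minimum. That functional with another basis set gives a barrier of 25.1 kcal/mol at M06-2X/def2-TZVP//B3LYP-D3(BJ)/def2-SVP in the gas phase, in electronic energy, above the reactant at its lowest located minimum. A third functional, on the basis set of the geometry's level, yields a barrier of 19.0 kcal/mol at PBE0-D3(BJ)/def2-SVP//B3LYP-D3(BJ)/def2-SVP in the gas phase, in electronic energy, above the reactant at its lowest located minimum. With its other basis set, the calculation arrives at a barrier of 22.7 kcal/mol at PBE0-D3(BJ)/def2-TZVP//B3LYP-D3(BJ)/def2-SVP in the gas phase, in electronic energy, above the reactant at its lowest located minimum.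

Now the two ends of the step, the ylide on one side and the alkene and the sulfide on the other. The level of the geometry assigns them a -14.0 kcal/mol reaction energy at B3LYP-D3(BJ)/def2-SVP in the gas phase, in electronic energy, between the separate, relaxed molecules of the two sides. The next single point assigns a -19.9 kcal/mol reaction energy at B3LYP/6-31G(d)//B3LYP-D3(BJ)/def2-SVP in the gas phase, in electronic energy, between the separate, relaxed molecules of the two sides. The second functional gives a -17.5 kcal/mol reaction energy at M06-2X/6-31G(d)//B3LYP-D3(BJ)/def2-SVP in the gas phase, in electronic energy, between the separate, relaxed molecules of the two sides and, with its other basis set, a -14.1 kcal/mol reaction energy at M06-2X/def2-TZVP//B3LYP-D3(BJ)/def2-SVP in the gas phase, in electronic energy, between the separate, relaxed molecules of the two sides. The third functional gives a -8.9 kcal/mol reaction energy at PBE0-D3(BJ)/def2-SVP//B3LYP-D3(BJ)/def2-SVP in the gas phase, in electronic energy, between the separate, relaxed molecules of the two sides and, with its other basis set, a -7.0 kcal/mol reaction energy at PBE0-D3(BJ)/def2-TZVP//B3LYP-D3(BJ)/def2-SVP in the gas phase, in electronic energy, between the separate, relaxed molecules of the two sides.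

What separates each barrier from the starting value? For the single point that opened the sequence, going from B3LYP-D3(BJ)/def2-SVP to B3LYP/6-31G(d)//B3LYP-D3(BJ)/def2-SVP, in electronic energy in the gas phase, raises the barrier, counted from the reactant at its lowest located minimum, by 2.0 kcal/mol. Turning to the second functional, going from B3LYP-D3(BJ)/def2-SVP to M06-2X/6-31G(d)//B3LYP-D3(BJ)/def2-SVP, in electronic energy in the gas phase, raises the barrier, counted from the reactant at its lowest located minimum, by 5.1 kcal/mol. With that functional's other basis set, going from B3LYP-D3(BJ)/def2-SVP to M06-2X/def2-TZVP//B3LYP-D3(BJ)/def2-SVP, in electronic energy in the gas phase, raises the barrier, counted from the reactant at its lowest located minimum, by 8.5 kcal/mol. For the third functional, going from B3LYP-D3(BJ)/def2-SVP to PBE0-D3(BJ)/def2-SVP//B3LYP-D3(BJ)/def2-SVP, in electronic energy in the gas phase, raises the barrier, counted from the reactant at its lowest located minimum, by 2.4 kcal/mol. With its other basis set, going from B3LYP-D3(BJ)/def2-SVP to PBE0-D3(BJ)/def2-TZVP//B3LYP-D3(BJ)/def2-SVP, in electronic energy in the gas phase, raises the barrier, counted from the reactant at its lowest located minimum, by 6.1 kcal/mol.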